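`Cc1ccc(-c2ccc[c:5]([N+:9]#[C-:6])c2)cc1`

In the reactant, the ring carbon C5 carries N9, and N9 is triply bonded to the terminal carbon C6, with a formal positive charge on N9 and a formal negative charge on C6. Both ring neighbours of C5 bear hydrogen. The only other substituent on that ring is a second benzene ring, attached meta to C5, and this second ring bears a methyl group para to the link. The step as drawn is `Cc1ccc(-c2ccc[c:5]([N+:9]#[C-:6])c2)cc1>>Cc1ccc(-c2ccc[c:5]([C:6]#[N:9])c2)cc1`. Comparing the two sides, C5-C6 forms and C5-N9 breaks, while C6 and N9 remain triply bonded. As drawn, from left to right, this step is a rearrangement of an isocyanide to a nitrile. The saddle point and the minima on both sides were optimised at B3LYP-D3(BJ)/def2-SVP, and every other level named below is a single point on those structures. How high is the barrier of this step, what is its reaction energy, and how far do these numbers differ from level to level? Energies are given in electronic energy at B3LYP-D3(BJ)/def2-SVP in the gas phase, unless something else is named, and a barrier is counted from the minimum at the reactant end of the path. The calculation finds a barrier of 42.2 kcal/mol in electronic energy above the minimum at the reactant end of the path at B3LYP-D3(BJ)/def2-SVP in the gas phase and a -19.2 kcal/mol reaction energy in electronic energy between the minima at the two ends of the path at B3LYP-D3(BJ)/def2-SVP in the gas phase. What happens if the basis set stays and the functional changes? The single point of that kind yields a barrier of 41.2 kcal/mol in electronic energy above the minimum at the reactant end of the path at PBE0-D3(BJ)/def2-SVP//B3LYP-D3(BJ)/def2-SVP in the gas phase and a -19.8 kcal/mol reaction energy in electronic energy between the minima at the two ends of the path at PBE0-D3(BJ)/def2-SVP//B3LYP-D3(BJ)/def2-SVP in the gas phase. In electronic energy in the gas phase, the change from B3LYP-D3(BJ)/def2-SVP to PBE0-D3(BJ)/def2-SVP//B3LYP-D3(BJ)/def2-SVP moves the barrier, counted from the minimum at the reactant end of the path, by 0.9 kcal/mol, which counts as about the same. For the next level the functional stays and the basis set changes. Here the step has a barrier of 37.9 kcal/mol in electronic energy above the minimum at the reactant end of the path at PBE0-D3(BJ)/def2-TZVP//B3LYP-D3(BJ)/def2-SVP in the gas phase and a -21.2 kcal/mol reaction energy in electronic energy between the minima at the two ends of the path at PBE0-D3(BJ)/def2-TZVP//B3LYP-D3(BJ)/def2-SVP in the gas phase. In electronic energy in the gas phase, the change from B3LYP-D3(BJ)/def2-SVP to PBE0-D3(BJ)/def2-TZVP//B3LYP-D3(BJ)/def2-SVP lowers the barrier, counted from the minimum at the reactant end of the path, by 4.3 kcal/mol. The two remaining levels share a third basis set and differ in functional. What do they give for this step? The first of them yields a barrier of 38.7 kcal/mol in electronic energy above the minimum at the reactant end of the path at B3LYP/6-31G(d)//B3LYP-D3(BJ)/def2-SVP in the gas phase and a -21.6 kcal/mol reaction energy in electronic energy between the minima at the two ends of the path at B3LYP/6-31G(d)//B3LYP-D3(BJ)/def2-SVP in the gas phase. In electronic energy in the gas phase, the change from B3LYP-D3(BJ)/def2-SVP to B3LYP/6-31G(d)//B3LYP-D3(BJ)/def2-SVP lowers the barrier, counted from the minimum at the reactant end of the path, by 3.5 kcal/mol. The second yields a barrier of 38.4 kcal/mol in electronic energy above the minimum at the reactant end of the path at M06-2X/6-31G(d)//B3LYP-D3(BJ)/def2-SVP in the gas phase and a -19.7 kcal/mol reaction energy in electronic energy between the minima at the two ends of the path at M06-2X/6-31G(d)//B3LYP-D3(BJ)/def2-SVP in the gas phase. In electronic energy in the gas phase, the change from B3LYP-D3(BJ)/def2-SVP to M06-2X/6-31G(d)//B3LYP-D3(BJ)/def2-SVP lowers the barrier, counted from the minimum at the reactant end of the path, by 3.7 kcal/mol.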